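`[H]/N=[C:2](/N/[C:3](C)=[CH:7]/C)[NH2:6]`

Which bonds among C2, C3, C7 and N6 have to be made and broken in `[H]/N=[C:2](/N/[C:3](C)=[CH:7]/C)[NH2:6]>>[H]/N=[C:2]1/N[C:3]1(C)[CH:7](C)[NH2:6]`? The bonds that change in this step: a carbon-carbon bond forms, a carbon-nitrogen bond forms, a carbon-nitrogen bond breaks and a carbon-carbon double bond becomes a single bond; the members of its class, steps that start from one molecule, drawn from two public data sets and recomputed here, share this pattern. The sorting looks at the changing bonds and at which of them share an atom, at nothing beyond in the molecule; the members hold up to 10 non-hydrogen atoms. By label, C2-C3 and N6-C7 are the new bonds, C2-N6 breaks and C3-C7 drops to a single bond. The reactant is a neutral open-chain guanidine: C2 carries three nitrogens, namely an imino group with its hydrogen, the amino nitrogen N6 and a secondary nitrogen that links it to C3. C3 is an alkene carbon bearing that linking nitrogen and a methyl group, and its double-bond partner C7 bears a methyl group and one hydrogen. N6 has two hydrogens, and C2 is its only carbon neighbour. The four labelled atoms C2, C3, C7 and N6 form a ring of four atoms at the saddle point. The product holds a three-membered ring of C2, C3 and the linking nitrogen. In it C2 bears the imino group with N6 gone, C3 is a saturated carbon with its methyl group and C7, and C7 now carries N6 as a primary amino group, beside its methyl group and hydrogen. The geometries come from B3LYP-D3(BJ)/def2-SVP; the barriers, electronic energies in the gas phase, count from the minimum at the reactant end of the path. -2.8 kcal/mol: by so much this step's barrier moves from B3LYP-D3(BJ)/def2-SVP, 87.8 kcal/mol, to ωB97M-V/def2-TZVP, 85.0 kcal/mol. The 182 steps of its class computed alike show -1.7 kcal/mol in the median for that change, eight of ten between -3.8 kcal/mol and +2.4 kcal/mol: this step lies inside that span. The class's median move, -1.7 kcal/mol, is smaller than the allowance, so it is the allowance that counts; for a next step computed alike expect the barrier at ωB97M-V/def2-TZVP within 4.1 kcal/mol of its barrier at B3LYP-D3(BJ)/def2-SVP plus the class's median: it held in eight of ten or more of these steps. With nothing added this step's barrier at B3LYP-D3(BJ)/def2-SVP lies 2.8 kcal/mol from the one at ωB97M-V/def2-TZVP; the class's median brings it to 86.1 kcal/mol, which is 1.1 kcal/mol off: within the allowance. This step is itself among the 182 steps counted.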